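Which groups sit on the reacting atoms of `CC(C)O/C=[C:4]1\[CH2:7][C:9](=O)[O:3]1>>CC(C)OC=[C:4]=[O:3].O=[C:9]=[CH2:7]`?

The step drawn here, read from left to right, is a [2+2] cycloreversion of a 4-alkylidene beta-lactone to two ketenes.

The reactant `CC(C)O/C=[C:4]1\[CH2:7][C:9](=O)[O:3]1` has a four-membered ring of C4, C7, C9 and O3. C4 carries no hydrogen and bears an exocyclic double bond to a carbon with one hydrogen and an isopropoxy group. C7 is a methylene group between C4 and C9. C9 carries no hydrogen and bears the carbonyl oxygen of the lactone. O3 is the ring oxygen, bonded to C4 and C9.

Which bonds change between the labelled atoms? C7-C4 breaks. C9-O3 breaks. C7-C9 rises to a double bond. O3-C4 rises to a double bond.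

What does each fragment become? C4 and O3 end up in `CC(C)OC=[C:4]=[O:3]`, the ketene with the isopropoxy group: C4 has one double bond to O3 and another to the carbon that holds the isopropoxy group. C7 and C9 end up in `[CH2:7]=[C:9]=O`, the ketene with no substituent: C7 is its methylene end, and C9 has one double bond to C7 and another to the former carbonyl oxygen.

Nothing was optimised in a solvent model: the gas-phase geometries are kept, and the energy in such a model is computed on them as they are; every barrier is taken from the reactant at its lowest located minimum; one level serves throughout, B3LYP-D3(BJ)/def2-SVP, and the energies are electronic. For this step the calculation gives a barrier of 49.3 kcal/mol in the gas phase and of 44.8 kcal/mol in a conductor-like polarizable continuum model of acetonitrile; the shift with the change of medium is -4.5 kcal/mol. Across the 55 steps counted in this class, eight of ten shifts lie from -7.1 kcal/mol to -2.9 kcal/mol, around a median of -4.7 kcal/mol; this step belongs to those counted and lies within that span. As for a further step of this class, to get the barrier in the conductor-like model of acetonitrile, take 4.7 kcal/mol off the one in the gas phase; the margin on that is 2.4 kcal/mol (so far does the span reach from its median); the margin is as wide as the shift scatters in the class and says nothing of a model's accuracy; with 2.4 kcal/mol of margin on 4.7 kcal/mol, eight cases of ten share the sign of the shift, while its size runs from -7.1 kcal/mol to -2.9 kcal/mol. Worked through for this step, 49.3 kcal/mol less 4.7 kcal/mol equals 44.6 kcal/mol, while the conductor-like model of acetonitrile gives 44.8 kcal/mol; the gap, 0.2 kcal/mol, lies inside the margin; without the 4.7 kcal/mol of the rule the gap is 4.5 kcal/mol.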